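I start with what the forecaster had in hand. It had the structures, the bonds that change, the level of theory, the medium and the question. It had no number from the calculation. No energy, no distance, no orbital. So I take the same seat and look at the same drawing.

`C/[N+:1]([CH2-:9])=[CH:6]\C.CCCC[C:8]#[CH:4]>>CCCC[C:8]1=[CH:4][C@@H:6](C)[N:1](C)[CH2:9]1`

The step drawn here, read from left to right, is a 1,3-dipolar cycloaddition of an azomethine ylide to an alkyne.

Partner A is `[CH2-:9]/[N+:1](C)=[CH:6]/C`, which bears N1, C6 and C9, and partner B is `[CH:4]#[C:8]CCCC`, which bears C4 and C8.

I read the drawing atom by atom. N1 carries a methyl group and a positive charge. C9 is a methylene end with a negative charge. C6 carries a methyl group and a hydrogen, and it is drawn double to N1. On the other molecule, C8 bears a butyl chain and C4 is the terminal carbon with its hydrogen. C6-C4 forms. C9-C8 forms. The drawn ring has five atoms: N1, C6, C4, C8 and C9. C6-N1 drops to a single bond. The triple bond between C4 and C8 is drawn double in the ring.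

Now the forecaster's reasoning, in its order. The forecaster reasoned that this ylide would be very reactive, with a low barrier. It judged that the alkyne, with no activating group, should raise that barrier somewhat. It thought the butyl group on C8 should do the same. Then it turned to the two ends. The forecaster argued that the methyl group on C6 would push electron density onto that end, which is probably mistaken, since such a group tends to shift the π density towards the far end, C9. It assumed that the empty orbital of the alkyne would be largest on C4. On the forecaster's premises, C6-C4 should have the strongest overlap, and C9-C8 should lag a little. The forecaster concluded that so reactive a pair would meet at an early transition state. Both forming bonds were expected to be still long there, with C6-C4 the shorter one.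

That is the forecast. I commit to it and go to the energies.

What follows is electronic energy at ωB97M-V/def2-TZVP on geometries from B3LYP-D3(BJ)/def2-SVP in the gas phase, with each barrier counted from the separated molecules, wherever nothing else is named.

The two partners meet in a complex, and I count from there. That start gives a barrier of 3.0 kcal/mol above the complex of the two partners, in electronic energy at ωB97M-V/def2-TZVP//B3LYP-D3(BJ)/def2-SVP in the gas phase. I count again from the separated molecules and get a barrier of -0.9 kcal/mol above the separated molecules, in electronic energy at ωB97M-V/def2-TZVP//B3LYP-D3(BJ)/def2-SVP in the gas phase.

The blind forecast of 11.0 kcal/mol for the barrier in electronic energy above the separated molecules at ωB97M-V/def2-TZVP//B3LYP-D3(BJ)/def2-SVP in the gas phase turned out 11.9 kcal/mol too high.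

Counted from the separated molecules this barrier is negative: the two first bind to a complex 3.9 kcal/mol below them, and the saddle point still lies below where they started.

What does it cost to deform the partners into the saddle geometry? The electronic distortion energy of partner B at B3LYP-D3(BJ)/def2-SVP in the gas phase, 4.6 kcal/mol, is larger than that of partner A, 3.4 kcal/mol. Opposite that cost stands an electronic interaction energy of -10.9 kcal/mol between the two distorted partners at the transition state at B3LYP-D3(BJ)/def2-SVP in the gas phase. The whole step comes with a reaction energy of -91.1 kcal/mol between the separate, relaxed molecules of the two sides, in electronic energy at ωB97M-V/def2-TZVP//B3LYP-D3(BJ)/def2-SVP in the gas phase.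

Next, the geometry. The saddle point itself carries a single imaginary frequency of 227i cm-1. Along the path the bonds change in one stage. I take the forming bonds one at a time. The optimised structure has a C6-C4 distance of 2.55 Å at the transition state.

The forecast of 2.25 Å for C6-C4 turned out 0.30 Å too short.

The second forming bond shows a C9-C8 distance of 2.57 Å.

The forecast of 2.40 Å for C9-C8 turned out 0.17 Å too short.

For scale, the finished ring has a C6-C4 distance of 1.52 Å at the product end of the path and a C9-C8 distance of 1.52 Å.

Distances alone leave me one step short, and I want a yardstick for the electrons too. By bond order is meant the Wiberg bond order in the IAO basis, by charge the IAO charge, at B3LYP-D3(BJ)/def2-SVP. The bond order of C6-C4 at the transition state, 0.17, and that of C9-C8, 0.17, are about the same. Among the old bonds I find C6-N1 with a bond order of 1.35 at the transition state, C9-N1 with a bond order of 1.32 and C4-C8 with a bond order of 2.68. One question remains, and I can now put it: where on the path does the saddle point lie? On average the two forming bonds stand at 16% of their change in bond order. As to that position, the blind forecast that the transition state would be early holds: the transition state is early.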